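How far along its path does the saddle point of this step lie, and does this step stand with the others of its kind?

Let us begin at the reactant end of the path, before any bond has started to change. The reaction as drawn is `c1ccc(/[CH:3]=[CH:5]\[CH:8]=[CH:1]/[CH:4]=[CH2:7])cc1>>c1ccc([C@@H:3]2[CH2:7][CH:4]=[CH:1][CH:8]=[CH:5]2)cc1`. The step drawn here, read from left to right, is a 6 pi electrocyclic ring closure.

Take the left side atom by atom. The reactant `[CH2:7]=[CH:4]/[CH:1]=[CH:8]\[CH:5]=[CH:3]/c1ccccc1` is an open chain of six carbons with a phenyl group at one end. Walking along the chain from the phenyl group, we meet C3, C5, C8, C1, C4 and C7. Double bonds join C3 to C5, C8 to C1 and C4 to C7, while single bonds join C5 to C8 and C1 to C4. The three double bonds therefore alternate with two single bonds.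

Now look at what sits on the two carbons that will meet. C7 is a methylene end, with two hydrogens and no other group. C3 is the opposite end of the chain and bears one hydrogen and the phenyl group. The four inner carbons, C5, C8, C1 and C4, carry one hydrogen each. As drawn, the middle double bond is cis, with C5 and C4 on the same side. The double bond at C3 is cis as well, with the phenyl group and C8 on the same side.

Turn to the right side. The product `[CH:1]1=[CH:4][CH2:7][C@@H:3](c2ccccc2)[CH:5]=[CH:8]1` is a cyclohexadiene, a single ring of six carbons that runs C3, C7, C4, C1, C8, C5 and back to C3. C7 is now a ring methylene. C3 is a saturated ring carbon that keeps its hydrogen and its phenyl group, and it is now bonded to four different groups. The product is drawn with one configuration at C3.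

Set the two sides against each other. C7-C3 forms, joining the two ends of the chain, so a ring closes. No bond breaks. Five bonds of the chain change order. C4-C1 rises to a double bond, and so does C8-C5. C7-C4 drops to a single bond, as do C1-C8 and C5-C3. The bond from C3 to the phenyl group stays as it is drawn.

A bond's progress is the share made of its change in Wiberg bond order from end to end of the path; the energies, electronic, in the gas phase, at B3LYP-D3(BJ)/def2-SVP, count from the minimum at the reactant end of the path. 23.6 kcal/mol is the barrier, -20.2 kcal/mol the reaction energy. The saddle point in numbers: C7-C3 2.32 Å (bond order 0.40). The 174 steps of its class, computed alike, have a median of 40% for how far the forming bond has come at the saddle point, and eight of ten lie between 37% and 41%; here it is 39%: this step lies inside that span. Up to a reaction energy of -22.7 kcal/mol, their median, these steps make up the more downhill half, with saddle points at a median of 41%; the other half at 39%: in this class the two halves do not part clearly; this step is of the less downhill half. Its class beside two others computed alike, in the order of their median reaction energies; each gives that median and the median of how far the bonds have come at the saddle points: a retro-Diels-Alder loss of dinitrogen from the bicyclic adduct of an azine and an alkene, 196 steps: -35.2 kcal/mol, 39%; this step's class, 174 steps: -22.7 kcal/mol, 40%; a [1,5]-sigmatropic hydrogen shift, 508 steps: -3.4 kcal/mol, 49%.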